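What can be trusted before any calculation? Only the drawing. One molecule, `C[C:1](C)=[N+:4]=[N-:8]`, has two methyl groups on C1, and C1 is bonded to N4, which is bonded to the end nitrogen N8. The other, `C/[CH:5]=[CH:9]/C1OCCO1`, has a double bond between C5 and C9. C5 bears a methyl group and a hydrogen. C9 bears a hydrogen and a cyclic acetal group, a ring of five atoms with two oxygen atoms in it. The two alkene carbons carry different groups and the two ends of the chain differ as well, so the drawing leaves two ways of pairing them.

What exactly separates those pairings? Path 2 is drawn as `C[C:1](C)=[N+:4]=[N-:8].C/[CH:5]=[CH:9]/C1OCCO1>>C[C:1]1(C)[N:4]=[N:8][C@@H:5](C)[C@@H:9]1C1OCCO1`. Here C1-C9 and N8-C5 form, and the acetal-bearing carbon ends up bonded to C1. Path 1 is drawn as `C[C:1](C)=[N+:4]=[N-:8].C/[CH:5]=[CH:9]/C1OCCO1>>C[C:1]1(C)[N:4]=[N:8][C@@H:9](C2OCCO2)[C@@H:5]1C`. Here C1-C5 and N8-C9 form, and the acetal-bearing carbon ends up bonded to N8. On each path a five-membered ring closes, C5-C9 drops to a single bond and C1-N4 drops to a single bond.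

What should one expect from the structures alone? The forecaster reasoned that C1 would be the nucleophilic end of the chain and N8 the electrophilic end. It reasoned that the two oxygen atoms of the acetal group would pull electrons from the double bond by induction, and that C1 should then attack C5, the carbon remote from that group. The forecaster judged that the two methyl groups on C1 would meet the larger acetal group on C9 poorly on path 2. The forecaster expected that path 1 would have the lower barrier.

The setting, unless another is named: electronic energy, ωB97M-V/def2-TZVP//B3LYP-D3(BJ)/def2-SVP, the gas phase, with a barrier measured from the separated molecules. On the barriers, the blind forecast that path 1 would have the lower barrier does not hold: the barrier in electronic energy above the separated molecules at ωB97M-V/def2-TZVP//B3LYP-D3(BJ)/def2-SVP in the gas phase on path 2, 11.9 kcal/mol, and that on path 1, 11.4 kcal/mol, are about the same.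

What do the two saddle points look like? The charges are IAO charges and the bond orders are of Wiberg's kind, in the IAO basis, at B3LYP-D3(BJ)/def2-SVP. At its saddle point path 2 shows lengths of 2.32 Å for C1-C9 and 2.23 Å for N8-C5 at the transition state of path 2. How do those two bonds stand against each other? At the transition state of path 2, C1-C9 and N8-C5 are about equally far along. On path 1 the reacting atoms form a ring of five atoms. Its optimised structure has lengths of 2.28 Å for C1-C5 and 2.28 Å for N8-C9 at the transition state of path 1. And where do these structures stand along their paths? The transition state is early in both paths.

Can the two barriers be told apart at all? The barrier in electronic energy above the separated molecules at ωB97M-V/def2-TZVP//B3LYP-D3(BJ)/def2-SVP in the gas phase of path 1 and that of path 2 lie 0.5 kcal/mol apart, which counts as about the same. Path 1 and path 2 lie too close to name a winner.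

Which atoms of the two transition states are worth comparing? The ends of the chain come up for inspection here. The two paths are about the same in the charge on C1 and the charge on N8, all at the transition state. The two alkene carbons remain to be read. Path 2 has -0.19 e on C9 at the transition state of path 2 and -0.12 e on C5. Path 1 has -0.13 e on C5 at the transition state of path 1 and -0.18 e on C9.

What of the products themselves? The reaction energy in electronic energy between the separate, relaxed molecules of the two sides at ωB97M-V/def2-TZVP//B3LYP-D3(BJ)/def2-SVP in the gas phase on path 2, -46.1 kcal/mol, is lower than that on path 1, -44.0 kcal/mol. One more check remains, on the barriers from the calculation that supplied the geometries. The barrier in electronic energy above the separated molecules at B3LYP-D3(BJ)/def2-SVP in the gas phase on path 2, 8.3 kcal/mol, and that on path 1, 7.8 kcal/mol, are about the same.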